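Looking at the two drawn structures, the forecaster thought of a ring closure between a three-atom unit and a double bond. To fix names before anything else: partner A is `[O-:6][N+:8]#[C:4]Br`, which bears C4, O6 and N8, and partner B is `O=C1[CH:2]=[CH:1]C(=O)C(Cl)=C1`, which bears C1 and C2. C1 and C2 are the two hydrogen-bearing carbons of the ring double bond that carries no chlorine, and each of them sits next to a carbonyl carbon. C4 carries the bromine, N8 sits in the middle, and O6 is the terminal oxygen with the formal negative charge. As drawn, C4-C1 forms and O6-C2 forms, which closes a new five-membered ring fused onto the six-membered one.

Now the reasoning from structures alone. The forecaster reasoned that the two carbonyl groups next to C1 and C2 make that double bond electron-poor, and that the chlorine on the other double bond adds to this. The forecaster thought the bromine would leave the three-atom unit somewhat electron-poor as well, so it expected the main interaction to run from the filled orbital of that unit into the empty orbital of the ring compound. The forecaster argued that the filled orbital has its weight on the oxygen, yet it expected the carbon-carbon contact to be the stiffer and more covalent one. The carbon-carbon distance at the transition state should therefore be the shorter of the two. For the barrier, the forecaster reasoned that an activated double bond and a linear, unhindered partner should keep the climb low for this kind of ring closure. The forecaster pictured both new bonds as still long and the six-membered ring as still close to planar, so it expected an early transition state.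

On to the computed structure, geometry before energy. At the saddle point the reacting atoms form a ring of five atoms, and the carbon-carbon contact shows a C4-C1 distance of 2.22 Å at the transition state. The forecast of 2.20 Å for C4-C1 is 0.02 Å shorter than the calculated value and counts as a hit. The oxygen end of the same geometry has an O6-C2 distance of 2.29 Å. For this second contact, the forecast of 2.50 Å for O6-C2 is 0.21 Å longer than the calculated value.

Next question for my notes: how far along are the bonds? A definition comes in here: by bond order is meant the Wiberg bond order in the IAO basis, at B3LYP-D3(BJ)/def2-SVP. By that measure, C4-C1 has made 29% of its change in bond order at the transition state, and O6-C2 has made 24% of its change in bond order. Averaged, the two forming bonds have made 26% of their change in bond order on average. On where the saddle point lies along the path: the blind forecast that the transition state would be early holds: the transition state is early.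

Last item, the height of the climb. The convention for the energies: barriers are counted from the separated molecules; unless something else is named they are given in electronic energy, in the gas phase, at ωB97M-V/def2-TZVP//B3LYP-D3(BJ)/def2-SVP. With the geometry level alone the calculation finds a barrier of 2.3 kcal/mol in electronic energy above the separated molecules at B3LYP-D3(BJ)/def2-SVP in the gas phase. The refined single point on that geometry yields a barrier of 7.2 kcal/mol in electronic energy above the separated molecules at ωB97M-V/def2-TZVP//B3LYP-D3(BJ)/def2-SVP in the gas phase. Set against this number, the blind forecast of 11.0 kcal/mol for the barrier in electronic energy above the separated molecules at ωB97M-V/def2-TZVP//B3LYP-D3(BJ)/def2-SVP in the gas phase lies 3.8 kcal/mol over the calculated value.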